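Picture what the forecaster had in front of it. It saw the two drawn structures, the list of bonds that change, and the question; it saw no energy, no length and no bond order. You can stand in the same place for a moment. The reactant is `[H]/N=[C:2](/N)[C:3](=O)C[CH:8]=[CH2:5]`, an open chain. C2 carries an imine nitrogen and an amino nitrogen and is bonded to the carbonyl carbon C3. C3 is bonded to a methylene group, the methylene group to the alkene carbon C8, and C8 to the terminal carbon C5. The product is `[H]/N=[C:2](/N)[CH2:5][CH:8]1C[C:3]1=O`. What has happened between the two drawings? C3-C2 breaks, and the nitrogen-bearing carbon finds a new place at the chain end, where C2-C5 forms. C3-C8 forms as well, so a three-membered ring closes that holds the carbonyl carbon, the methylene group and C8. C8-C5 drops to a single bond. The four reacting atoms C2, C3, C8 and C5 make up a ring of four atoms at the transition state.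

How did the forecaster get from there to its guesses? The forecaster reasoned that cutting the carbonyl carbon away from the amidine carbon should be costly. It reasoned that the nitrogen lone pairs could steady partial charge on the migrating carbon, but that this help would not pay for the lost carbon-carbon bond. The forecaster judged that the small-ring ketone should lie above the open chain in energy. From that uphill course it expected a late transition state, and it expected both new bonds to be fairly short there. Of the two, it guessed that the bond to the terminal carbon would be the shorter one and that the ring-closing bond would trail it slightly.

Now you can turn to the saddle point itself, geometry before energy. Where does the ring-closing bond stand? The optimised structure has C3-C8 at 1.65 Å at the transition state, on its way to C3-C8 at 1.48 Å at the product end of the path. On this distance, the blind forecast of 2.20 Å for C3-C8 at the transition state was 0.55 Å too long. And the bond that receives the migrating carbon? Here the saddle point shows C2-C5 at 2.04 Å, and the forecast of 2.15 Å for C2-C5 was 0.11 Å too long, which counts as a hit. Set side by side, C3-C8 at the transition state, 1.65 Å, is shorter than C2-C5, 2.04 Å. The guess that the bond to the terminal carbon would be the shorter one does not hold. The departing bond starts with C3-C2 at 1.53 Å at the reactant end of the path and reaches C3-C2 at 2.01 Å at the transition state.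

Lengths tell you where the atoms are; how far has the bonding itself come? A word on definitions before you read on: charges are IAO charges and bond orders are Wiberg bond orders in the IAO basis, at B3LYP-D3(BJ)/def2-SVP. By that measure C3-C8 stands at 65% of its change in bond order at the transition state, and C3-C2 stands at 60% of its change in bond order. For the third bond, C2-C5 stands at 44% of its change in bond order. The alkene bond keeps a C8-C5 bond order of 1.17. Over the whole set, the three forming and breaking bonds have made 56% of their change in bond order on average. That brings you to the position of the saddle point on the path: the blind forecast that the transition state would be late does not hold: the transition state is central. As for the course of the path, the path has a single stage, and along the path C3-C8 and C3-C2 change together.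

Only the energies remain. Keep the convention in mind: energies are given in electronic energy at ωB97M-V/def2-TZVP//B3LYP-D3(BJ)/def2-SVP in the gas phase, unless something else is named, and a barrier is counted from the minimum at the reactant end of the path. How does the product compare with the open chain? Between the two ends the calculation finds an 18.7 kcal/mol reaction energy in electronic energy between the minima at the two ends of the path at ωB97M-V/def2-TZVP//B3LYP-D3(BJ)/def2-SVP in the gas phase. How high is the climb to the four-atom ring? Two of the levels can be taken in turn. One has an 88.3 kcal/mol barrier in electronic energy above the minimum at the reactant end of the path at B3LYP-D3(BJ)/def2-SVP in the gas phase. Another has an 87.9 kcal/mol barrier in electronic energy above the minimum at the reactant end of the path at M06-2X/def2-TZVP//B3LYP-D3(BJ)/def2-SVP in the gas phase. The level that the question was put at yields a 90.2 kcal/mol barrier in electronic energy above the minimum at the reactant end of the path at ωB97M-V/def2-TZVP//B3LYP-D3(BJ)/def2-SVP in the gas phase. The blind forecast of 52.0 kcal/mol for the barrier in electronic energy above the minimum at the reactant end of the path at ωB97M-V/def2-TZVP//B3LYP-D3(BJ)/def2-SVP in the gas phase was 38.2 kcal/mol too low.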